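Take the reaction as drawn and read off which groups sit on or next to the reacting atoms: `N#Cc1cccc([CH2:1][OH:3])c1.CC(C)[CH:7]=[O:5]>>N#Cc1cccc([CH:1]=[O:3])c1.CC(C)[CH2:7][OH:5]`. As drawn, from left to right, this step is an uncatalysed transfer of two hydrogens from an alcohol to a carbonyl group.

What are the two molecules? On the left stands the alcohol `N#Cc1cccc([CH2:1][OH:3])c1`, a benzene ring with two substituents in a meta relationship: a cyano group and the carbon C1. What sits on C1? The ring, O3, H1 and one further hydrogen, which carries no label and remains on C1 on both sides of the arrow. O3 bears H3. The partner is the aldehyde `CC(C)[CH:7]=[O:5]`. Its carbonyl carbon, C7, bears an isopropyl group, one hydrogen and a double bond to O5, and O5 bears nothing else. You therefore have a benzene ring right next to C1, and a branched carbon with two methyl groups right next to C7.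

Which bonds have to change? Start with the alcohol: H1-C1 breaks and O3-H3 breaks. On the side of the aldehyde, H1-C7 forms and H3-O5 forms. Where does each hydrogen end up, then? H1 passes from carbon to carbon, from C1 to C7, and H3 passes from oxygen to oxygen, from O3 to O5. Two further bonds change their order: C1-O3 rises to a double bond, and C7-O5 drops to a single bond. The cyano group and the benzene ring carry no labelled atom, and they stand unchanged on both sides.

What is new on the right? A carbonyl group at C1 in `N#Cc1cccc(C=O)c1`, and a hydroxyl group on C7 in `CC(C)[CH2:7][OH:5]`, where C7 now bears two hydrogens beside its isopropyl group.

B3LYP-D3(BJ)/def2-SVP for energies, geometries and harmonic frequencies alike, ideal gases at 298.15 K and 1 atm each; in this class two molecules meet at the saddle point, and barriers count from the separated molecules. The Gibbs free energy of activation is the electronic barrier plus the changes in zero-point energy and thermal enthalpy, plus the entropy term, which is minus the temperature times the change in entropy. This reaction's barrier: 16.9 kcal/mol in electronic energy, 26.8 kcal/mol in free energy; the correction is +9.9 kcal/mol. The entropy term alone comes to +13.5 kcal/mol: at the saddle point two molecules move as one unit, and free motion has turned into vibration. In the 91 reactions counted for this class the median correction is +9.7 kcal/mol, four in five from +8.9 kcal/mol to +10.4 kcal/mol; here it lies inside that range. Adding 9.7 kcal/mol to the electronic barrier of each of these reactions gave the one in free energy to within 0.8 kcal/mol in at least four cases in five: the margin to keep. For this reaction the sum is 26.6 kcal/mol, the computed barrier 26.8 kcal/mol: a gap of 0.2 kcal/mol, inside the margin. This step's electronic barrier is better taken from ωB97M-V/def2-TZVP, which on the same geometries gives 25.8 kcal/mol.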